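`N[C:3](N)=[CH2:2].C[CH2:6][CH2:1]O`

What happens when an alkene with two amino groups on one carbon meets propanol, and how high is the barrier of that step?

Start with the ring of six atoms in which the bonds change at the saddle point: C3, C2, H6, C6, C1 and H1. These atoms belong to this reaction: `N[C:3](N)=[CH2:2].C[CH2:6][CH2:1]O>>C/[CH:6]=[CH:1]/O.N[CH:3](N)[CH3:2]`. The class of this step gathers steps that start from two molecules, drawn from a public data set and recomputed at one level, in each of which, as here, two carbon-hydrogen bonds form, two carbon-hydrogen bonds break, a carbon-carbon single bond becomes a double bond and a carbon-carbon double bond becomes a single bond. In the steps of one class the same bonds change and the same ones share an atom; the members have at most 10 non-hydrogen atoms.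

Now take the two molecules in turn. In the alkene, C3 bears two amino groups and is double-bonded to C2, a methylene end with two hydrogens. The propanol is a chain of three carbons. Its end carbon, C1, bears the hydroxyl group, H1 and one further hydrogen, and its middle carbon, C6, bears the methyl group, H6 and one further hydrogen.

Each of the two hydrogens passes from the alcohol to the alkene. The H1-C1 bond breaks and the C3-H1 bond forms, so the carbon with the hydroxyl group gives its hydrogen to the carbon with the amino groups. The H6-C6 bond breaks and the C2-H6 bond forms, so the middle carbon of the chain gives its hydrogen to the methylene end. C1-C6 rises to a double bond, and C3-C2 drops to a single bond.

New in the products are an enol, drawn trans, in which C1 bears the hydroxyl group and one hydrogen and C6 bears the methyl group and one hydrogen, and a saturated diamine, in which C3 bears two amino groups and the former H1, and C2 is a methyl group that holds the former H6.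

Measured from the separated molecules, the two barriers share one level, B3LYP-D3(BJ)/def2-SVP, which also gave geometries and harmonic frequencies; each gas counts as ideal, 1 atm, 298.15 K; in this class two molecules meet at the saddle point. From electronic to Gibbs free energy a barrier adds three changes: zero-point energy, thermal enthalpy, and entropy times minus the temperature. This step has an electronic barrier of 49.8 kcal/mol; in free energy it stands at 58.0 kcal/mol: a correction of +8.2 kcal/mol. The entropy term alone comes to +12.2 kcal/mol: at the saddle point two molecules move as one unit, and free motion has turned into vibration. 74 steps of the class are counted: their median correction is +8.1 kcal/mol, and four of five run from +7.2 kcal/mol to +9.0 kcal/mol; this step's correction lies inside that range. For a further step of the class: its electronic barrier plus 8.1 kcal/mol, margin 0.9 kcal/mol: enough in at least four of five counted steps. Here: 57.9 kcal/mol by the sum, 58.0 kcal/mol by the calculation: 0.1 kcal/mol apart, inside the margin. This step's electronic barrier is better taken from ωB97M-V/def2-TZVP, which on the same geometries gives 60.7 kcal/mol.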